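I start with the groups in `O=[C:3]=[CH:8]Cl.BrC=[C:9]=[O:7]>>O=[C:3]1[C@H:8](Cl)/[C:9](=C/Br)[O:7]1`. A chlorine sits on C8, and C8 also carries one hydrogen. C8 is joined to C3 by a double bond. C3 has a second double bond, to its own oxygen. The other molecule has a bromine on the carbon next to C9. C9 also has two double bonds, one to that carbon and one to O7. So the chlorine stands on a reacting atom, and the bromine stands one atom away from one.

Now the right-hand side. The product as drawn has a four-membered ring, made of three carbons and one oxygen. The oxygen on C3 stays doubly bonded. The chlorine stays on C8, which is now a stereocentre. The bromine stays on a carbon doubly bonded to the ring.

What has to change? C8-C9 forms. C3-O7 forms. C8-C3 drops to a single bond. C9-O7 drops to a single bond. C8 and C3 both come from the chlorine-bearing molecule. C9 and O7 both come from the bromine-bearing one. So the ring joins a carbon-carbon double bond of one molecule to a carbon-oxygen double bond of the other. That is all I can read off the drawing.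

As drawn, from left to right, this step is a [2+2] cycloaddition of two ketenes to a 4-alkylidene beta-lactone (the diketene type).

What should happen? The forecaster reasoned that the central carbon of a ketene would be the electrophilic site. It reasoned that the electron density would sit on the terminal carbon. First contact should then run from C8 to C9. Negative charge should then collect on O7, and C3 should turn electron poor. The forecaster expected C3-O7 to close behind C8-C9. The forecaster reasoned that the chlorine on C8 would slow the attack. It reasoned that the bromine would help by making C9 more electrophilic. It expected a barrier from that balance of the two effects. The forecaster judged that the two bonds would form so unequally that the closure of C3-O7 would be a distinct later phase. It concluded that the path would run in two stages. It expected the transition state to be central.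

Now I want numbers. Energies are given in electronic energy at B3LYP-D3(BJ)/def2-SVP in the gas phase, unless something else is named, and a barrier is counted from the complex of the two partners. The bond orders are of Wiberg's kind, in the IAO basis and the charges are IAO charges.

I follow the path from the reactant end. My gauge is the pair of forming bonds, C8-C9 and C3-O7. At 2% of the stretch of the path in which the bonds change the electronic energy at B3LYP-D3(BJ)/def2-SVP in the gas phase is 7.6 kcal/mol above the complex of the two partners, with C8-C9 at 2.39 Å (bond order 0.10), C3-O7 at 2.79 Å (0.02).

I keep those two distances in mind and go to the top of the climb. Where does it lie? The transition state comes at 31% of the stretch of the path in which the bonds change.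

How high is it? The calculation finds a barrier in electronic energy above the complex of the two partners at B3LYP-D3(BJ)/def2-SVP in the gas phase that comes to 16.5 kcal/mol. The second level brings a barrier in electronic energy above the complex of the two partners at ωB97M-V/def2-TZVP//B3LYP-D3(BJ)/def2-SVP in the gas phase that comes to 16.8 kcal/mol. The blind forecast of 24.0 kcal/mol for the barrier in electronic energy above the complex of the two partners at B3LYP-D3(BJ)/def2-SVP in the gas phase was 7.5 kcal/mol too high.

Which bond stands nearer its new state at that summit? At the transition state, C8-C9 is further along than C3-O7. The position of the saddle point is the next matter. The blind forecast that the transition state would be central does not hold: judged by how far the bond changes have come, the transition state is early.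

Do the two bonds change together or one after the other? I check each bond's midpoint along the stretch. C8-C9 reaches half of its change at 29% of the stretch of the path in which the bonds change. C3-O7 reaches half of its change at 68% of that stretch. On the sequence, the blind forecast that C8-C9 would change before C3-O7 along the path holds: along the path C8-C9 changes before C3-O7. The forecast that the path would run in two stages does not hold: along the path the bonds change in one stage.

One more stop. What do the two bonds look like at the other edge of the stretch? At 98% of the stretch of the path in which the bonds change the electronic energy at B3LYP-D3(BJ)/def2-SVP in the gas phase is 17.5 kcal/mol below the complex of the two partners, with C8-C9 at 1.51 Å (bond order 0.95), C3-O7 at 1.44 Å (0.90). At 98% of that stretch the path is not yet at its end: the energy there lies 12.9 kcal/mol above the minimum at the product end of the path. The full path carries a -30.4 kcal/mol reaction energy in electronic energy between the minima at the two ends of the path at B3LYP-D3(BJ)/def2-SVP in the gas phase.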